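As someone who makes molecules, I start with what flanks the reacting atoms in `[CH3:4][OH:8].CC(C)C[C:3](C(F)(F)F)=[O:6]>>[CH2:4]=[O:8].CC(C)C[C@@H:3](C(F)(F)F)[OH:6]`. On the right of the arrow's left side stands a ketone: its carbonyl carbon C3 carries a trifluoromethyl group on one side and, on the other, a methylene group leading to a carbon with two methyl groups. Its partner is methanol, where C4 bears H4 and two other hydrogens, and O8 bears H8. As drawn, from left to right, this step is an uncatalysed transfer of two hydrogens from an alcohol to a carbonyl group.

The alcohol's two reacting atoms are neighbours, C4 joined directly to O8. The ketone's two reacting atoms are neighbours as well, C3 double-bonded to O6. In the ketone, C3 and O6 carry no hydrogen. The three fluorines sit on the carbon next to C3, and none of their bonds changes. The methylene group and the two methyl groups beyond it also keep all their bonds.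

Four bonds to hydrogen change. H4 leaves carbon for carbon: H4-C4 breaks and H4-C3 forms. H8 leaves oxygen for oxygen: O8-H8 breaks and H8-O6 forms. Between the heavier atoms, C4-O8 rises to a double bond and C3-O6 drops to a single bond. No carbon-carbon bond changes in either molecule.

The products are formaldehyde and a secondary alcohol. Its C3 now bears a hydroxyl group, the trifluoromethyl group, the branched chain and the former H4, and the drawing gives this new stereocentre one definite configuration.

Both barriers are electronic energies in the gas phase, counted from the separated molecules, on geometries from B3LYP-D3(BJ)/def2-SVP. This step's barrier reads 28.2 kcal/mol at M06-2X/def2-TZVP and 29.7 kcal/mol at ωB97M-V/def2-TZVP, a move by +1.5 kcal/mol. Its class, 92 steps computed alike, has a median of +1.3 kcal/mol for that change, with eight of ten from +0.9 kcal/mol to +1.6 kcal/mol: this step lies inside that span. The barrier at M06-2X/def2-TZVP with the class's median added came within 0.4 kcal/mol of the barrier at ωB97M-V/def2-TZVP in eight of ten or more of these steps: allow for as much on a next step of the class. This step's own sum, 29.5 kcal/mol, misses its barrier at ωB97M-V/def2-TZVP by 0.2 kcal/mol: within the allowance; without the median added the miss is 1.5 kcal/mol; this step is itself among the 92 steps counted.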